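Which groups sit on the reacting atoms of `[CH:1]#[N+:2][O-:3]` and `C[N:9]=[CH2:4]`? In the three-atom chain, C1 carries one hydrogen, and that hydrogen is its sole substituent. N2 stands between C1 and O3 and carries nothing further, and O3 is the terminal atom. In the other molecule, C4 is a methylene end with two hydrogens, and N9 carries one methyl group. That methyl group is the one carbon substituent on any of the reacting atoms.

Where do the formal charges stand? N2 bears a formal positive charge and O3 a formal negative one. The other molecule has no formal charges.

Which atoms meet? The reaction as drawn is `[CH:1]#[N+:2][O-:3].C[N:9]=[CH2:4]>>C[N:9]1[CH:1]=[N:2][O:3][CH2:4]1`. The carbon end of the chain, C1, joins N9, and the oxygen end, O3, joins C4. Two bonds form in this step: C1-N9 and O3-C4. The chain supplies three atoms to the new skeleton and the other molecule supplies two.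

What becomes of the bonds already present? C1-N2 is drawn triple in the reactant and double in the product. N9-C4 drops to a single bond. N2-O3 is drawn single on both sides. No bond is drawn as breaking, and every atom of the two molecules stands in the product.

What does the product look like? The product `C[N:9]1[CH:1]=[N:2][O:3][CH2:4]1` is a five-membered ring that runs N9, C1, N2, O3, C4 and back to N9. N9 still carries its methyl group and has three single bonds, to the methyl carbon, to C1 and to C4. C4 keeps its two hydrogens and stands between O3 and N9. C1 keeps its hydrogen and stands between N9 and N2. The product carries no formal charges. At the transition state the reacting atoms form a ring of five atoms.

Energies are electronic, at B3LYP-D3(BJ)/def2-SVP; the barrier is counted from the complex of the two partners; each number in a solvent rests on single points at the gas-phase geometries and is set against the gas phase; 0.5 kcal/mol or less counts as about the same. For this step the calculation finds a barrier of 13.4 kcal/mol in the gas phase.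

With the conductor-like model, acetonitrile raises the barrier by 0.2 kcal/mol; toluene raises it by 0.1 kcal/mol: both count as about the same as in the gas phase. With SMD, acetonitrile lowers the barrier by 0.2 kcal/mol; toluene lowers it by 0.2 kcal/mol: both count as about the same as in the gas phase. The conductor-like model and SMD lie within 0.5 kcal/mol of each other in the barrier, for each solvent.

By charge is meant the IAO charge. The labelled atoms are C1, N2 and O3 of the three-atom chain and C4 and N9 of the other molecule; at them C1-N9 and O3-C4 form, C1-N2 is drawn triple and then double, N9-C4 drops to a single bond, and N2-O3 is drawn single throughout. The labelled atoms bear 0.27 e less charge, whatever its sign, at the transition state than at the reactant end of the path. Of every 100 steps computed alike whose labelled atoms bear over 0.10 e less charge, signs aside, at the transition state, acetonitrile in the conductor-like model lowers the barrier in 31, leaves it about the same in 35 and raises it in 34: this step is one of the 35 with about the same barrier; in SMD acetonitrile leaves this step's barrier about the same.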